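What leaves this bicyclic compound, and which bonds change on the way to the arene?

Let us start from the drawing, with the groups on and around the reacting atoms: `COC(=O)[C:6]1=[C:9](C(C)=O)[C@H:1]2[CH:4]=[CH:3][C@@H:2]1[CH2:7][CH2:10]2>>COC(=O)[c:6]1[c:9](C(C)=O)[cH:1][cH:4][cH:3][cH:2]1.[CH2:7]=[CH2:10]`. The step drawn here, read from left to right, is a retro-Diels-Alder loss of an alkene from a bicyclooctadiene to an arene.

The two bonds that break are C1-C10 and C2-C7. In the reactant `COC(=O)[C:6]1=[C:9](C(C)=O)[C@H:1]2[CH:4]=[CH:3][C@@H:2]1[CH2:7][CH2:10]2`, C1 and C2 are the two bridgehead carbons, and each carries one hydrogen. C7 and C10 are methylene carbons, and the bridge they make bears no substituent. The acetyl group sits on C9, the ring carbon bonded to bridgehead C1, and the methyl ester group sits on C6, the ring carbon bonded to bridgehead C2. Three two-carbon bridges join the bridgeheads: the double bond C9-C6, the double bond C3-C4 and the single bond C7-C10.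

The product side holds two separate molecules. One is ethene, `[CH2:7]=[CH2:10]`, in which C7-C10 rises to a double bond. The other is `COC(=O)[c:6]1[cH:2][cH:3][cH:4][cH:1][c:9]1C(C)=O`, a benzene ring made up of C1, C2, C3, C4, C6 and C9, with the acetyl and methyl ester groups on the adjacent carbons C9 and C6. As drawn, no bond forms between atoms that are unbonded in the reactant. C1-C9, C1-C4, C2-C3 and C6-C2 are single bonds in the reactant and gain double-bond character in the arene, whereas C9-C6 and C3-C4, drawn double in the reactant, are ring bonds of the arene.

The level is B3LYP-D3(BJ)/def2-SVP in the gas phase, for geometries and harmonic frequencies too; for both reaction energies the reactant side's energy is taken off the product side's: a difference between the separate, relaxed molecules of the two sides; in this class one molecule becomes two; 298.15 K, every species an ideal gas at 1 atm. This step's reaction energy: 2.3 kcal/mol in electronic energy, -14.3 kcal/mol in free energy; the correction is -16.6 kcal/mol. One molecule ends as two, so vibration has turned into free motion: the entropy term alone comes to -13.3 kcal/mol; beside the entropy term stands -3.3 kcal/mol of zero-point energy and thermal enthalpy. Across all classes, over 8,144 computed steps in which one molecule becomes two (none larger than 24 non-hydrogen atoms), the correction has a median of -15.1 kcal/mol, and four in five lie between -17.1 kcal/mol and -13.3 kcal/mol; a step of an unknown class can go by this: take 15.1 kcal/mol off its electronic reaction energy, give or take 2.0 kcal/mol. That margin comes from the steps counted, most of which lose a small molecule, and does not hold for every class: many steps that split a molecule take off about 18 kcal/mol. -16.5 kcal/mol is the median correction of 149 counted steps of this one class; four in five of them lie from -17.0 kcal/mol to -15.8 kcal/mol; the step told here stands inside that range. For a further step of the class: take 16.5 kcal/mol off its electronic reaction energy to obtain the one in free energy; margin 0.7 kcal/mol, as far as that range reaches from the median; the margins told here describe the correction's spread, not the reaction energy's accuracy. Worked on this step, the rule by the count of molecules gives -12.8 kcal/mol; computed: -14.3 kcal/mol; 1.5 kcal/mol apart, inside the count's margin of 2.0 kcal/mol. The class's rule yields 2.3 kcal/mol less 16.5 kcal/mol, that is -14.2 kcal/mol, and leaves 0.1 kcal/mol to the computed -14.3 kcal/mol: inside the class's margin of 0.7 kcal/mol; on this step the class's rule is the closer of the two.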